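The bonds of this step change in a ring of four reacting atoms at the saddle point, and the reaction as drawn is `N[C:4](O)=[O:8].C[CH:6]=[CH2:7]>>C[C@@H:6]1[C@@:4](N)(O)[O:8][CH2:7]1`. The steps classed with this one are steps that start from two molecules, taken from a public data set and computed anew; they share one pattern of bonds with it: a carbon-carbon bond forms, a carbon-oxygen bond forms, a carbon-carbon double bond becomes a single bond and a carbon-oxygen double bond becomes a single bond. Of a structure only the changing bonds, and which of them have an atom in common, decide on membership; 10 non-hydrogen atoms is the largest member's size.

What are the two molecules? One is carbamic acid, `N[C:4](=[O:8])O`: C4 carries an amino group and a hydroxyl group and is double-bonded to O8. The other is propene, `[CH2:7]=[CH:6]C`: C6 carries a methyl group and one hydrogen, C7 is a methylene end, and the double bond joins C6 and C7.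

Which bonds change, and between which atoms? C6-C4 forms, joining the methyl-bearing carbon of propene to the carbonyl carbon. C7-O8 forms, joining the methylene end to the carbonyl oxygen. C6-C7 drops to a single bond, and C4-O8 drops to a single bond.

What is new in the product, `C[C@H:6]1[CH2:7][O:8][C@:4]1(N)O`? A four-membered ring closes, with three carbons and one oxygen in it. C4 now bears the amino group and the hydroxyl group as a ring carbon, C6 bears the methyl group and one hydrogen, C7 is a ring methylene, and O8 is the ring oxygen.

The two barriers told here count from the separated molecules; in this class two molecules meet at the saddle point; all at B3LYP-D3(BJ)/def2-SVP in the gas phase, the geometries and harmonic frequencies too. The energy that vibrations keep at absolute zero, the zero-point energy, differs between starting point and saddle point: that difference is added to the electronic barrier. In electronic energy the barrier is 63.7 kcal/mol, with zero-point energy 64.3 kcal/mol: this step's correction comes to +0.6 kcal/mol. 181 steps of the class are counted: their median correction is +1.0 kcal/mol, and four of five run from +0.1 kcal/mol to +2.0 kcal/mol; this step's correction lies inside that range. Adding 1.0 kcal/mol to the electronic barrier of each of these steps gave the one with zero-point energy to within 1.0 kcal/mol in at least four cases in five: the margin to keep. Applied here the rule yields 64.7 kcal/mol, the calculation 64.3 kcal/mol; that leaves 0.4 kcal/mol, which is inside the margin.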